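The reaction `C/[N:5]=[CH:3]/[CH:2]=[C:6](/C)[CH3:7]>>C[NH:5]/[CH:3]=[CH:2]\[C:6](C)=[CH2:7]` has one bond to make, H7-N5, and one to break, H7-C7: hydrogen H7 leaves carbon C7 and lands on nitrogen N5. These two atoms are the ends of a chain of five atoms, N5, C3, C2, C6 and C7, and neither molecule holds a ring. The reactant is an open-chain imine. Its nitrogen N5 carries a methyl group and is double-bonded to C3, a carbon with one hydrogen. C3 is joined by a single bond to C2, which bears one hydrogen and is double-bonded to C6. C6 carries two methyl groups, and the carbon of one of them is C7, the source of H7. In the product, C3-N5 drops to a single bond, C2-C3 rises to a double bond, C6-C2 drops to a single bond and C7-C6 rises to a double bond. N5 now bears a hydrogen, and C7 is a methylene end.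

For this reaction's class there is a card (the numbers of one class's reactions, counted together), made from 38 reactions that we computed ourselves; as drawn, each is a [1,5] sigmatropic shift of hydrogen from a methyl group, cis to the imine carbon and facing the lone pair of nitrogen, to the nitrogen of a 1-azadiene, giving a dienamine; all of them start from an aldimine of 3-methylbut-2-enal with a carbon group on nitrogen or an N-methyl aldimine of a 2-substituted 3-methylbut-2-enal. All energies here are electronic, at ωB97M-V/def2-TZVP//B3LYP-D3(BJ)/def2-SVP in the gas phase, and a barrier is measured from the minimum at the reactant end of the path. From 28.1 kcal/mol to 29.5 kcal/mol run the middle eight tenths of the card's barriers; the median of all is 28.9 kcal/mol. For a member left out, the estimate by the others' median lies 0.5 kcal/mol from its calculated barrier on the mean; it comes within two kcal/mol for 100% of the members. The other members' median gives this reaction 28.9 kcal/mol. Computed for this reaction itself, the barrier is 29.5 kcal/mol. This barrier lies at the upper edge of the span in which eight of ten of the card's barriers lie, within 0.1 kcal/mol of that end. The estimate is 0.6 kcal/mol too low; this miss is about as large as the card's mean error, 0.5 kcal/mol. At the saddle point, H7-N5 spans 1.31 Å to 1.33 Å over the card's middle eight tenths, is estimated at 1.32 Å and calculated at 1.31 Å; H7-C7 spans 1.39 Å to 1.41 Å over the card's middle eight tenths, is estimated at 1.40 Å and calculated at 1.41 Å.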